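`C[Si-:1](C)[S@@H+:5]C1(c2c(F)c(F)c(F)c(F)c2F)CC1`

Start with the silicon atom, Si1, on the left of the drawing: two methyl groups sit on it, and it carries a formal negative charge. Its neighbour S5 carries a formal positive charge and holds the hydrogen H5, along with a cyclopropane carbon that also bears a pentafluorophenyl group. The cyclopropane is a three-membered ring, and the pentafluorophenyl group is a six-membered carbon ring with five fluorines. Here is the step, with labels on the reacting atoms: `C[Si-:1](C)[S@@H+:5]C1(c2c(F)c(F)c(F)c(F)c2F)CC1>>C[SiH:1](C)[S:5]C1(c2c(F)c(F)c(F)c(F)c2F)CC1`. As drawn, from left to right, this step is a shift of a hydrogen from sulfur to silicon in the Lewis adduct of a silylene with a single thiol molecule, the second half of the insertion into the S-H bond, computed in the gas phase.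

What, then, is the molecule on the left? It is a single molecule, neutral overall, with its two opposite formal charges on adjacent atoms. As drawn, Si1 has three bonds and a lone pair, and S5 has three bonds. And the molecule on the right? It is again a single neutral molecule, and its drawing has no formal charge on any atom. Here Si1 has four bonds and S5 has two.

Which bonds differ between the two sides? The Si1-H5 bond is new on the product side, and the S5-H5 bond is gone. One bond forms, one breaks, and H5 is the atom they share. How do the electrons count out? The lone pair on Si1 becomes the Si1-H5 bond, and the pair of the S5-H5 bond becomes a lone pair on S5. A reaction energy here is the product side's energy less the reactant side's, taken between the reactant and the product, each at its lowest located minimum; everything here is at B3LYP-D3(BJ)/def2-SVP in the gas phase, the geometries and harmonic frequencies too; throughout this class one molecule becomes another; free energies are for ideal gases at 298.15 K, each species at 1 atm; the entropy term of a correction is minus that temperature times the change of entropy, so a loss of entropy gives it a plus sign. For this step the calculation gives a reaction energy of -53.9 kcal/mol in electronic energy and of -53.2 kcal/mol in free energy: its correction is +0.7 kcal/mol. +0.5 kcal/mol is the entropy term by itself: with the count of molecules unchanged, translation carries over and rotation nearly so; the remaining +0.2 kcal/mol of the correction comes from zero-point energy and thermal enthalpy. Taking every class together, over 17,607 computed steps in which one molecule becomes another, none larger than 26 non-hydrogen atoms, the median of the corrections is +0.1 kcal/mol and four in five fall between -1.6 kcal/mol and +3.1 kcal/mol; a step of an unknown class can go by the rule by the count of molecules: its electronic reaction energy alone, with a margin of 3.0 kcal/mol. The 141 steps counted for this class have their median correction at +1.3 kcal/mol, and four in five of the corrections lie between +0.5 kcal/mol and +2.2 kcal/mol; the step told here stands inside that range. With the class known, add 1.3 kcal/mol to a further step's electronic reaction energy to get the one in free energy, with a margin of 0.9 kcal/mol, that range's farthest reach from its median, which covers at least four in five of the counted steps; such a margin covers the correction alone and says nothing of how accurate either reaction energy is; the class's margin, 0.9 kcal/mol, is more than half of its median correction's 1.3 kcal/mol: the class's rule tells the sign of the correction rather than its size. This step by the count of molecules: -53.9 kcal/mol unchanged, against -53.2 kcal/mol from the calculation, a gap of 0.7 kcal/mol, inside the count's margin of 3.0 kcal/mol. The class's rule, worked likewise: -53.9 kcal/mol plus 1.3 kcal/mol gives -52.6 kcal/mol, and that lies 0.6 kcal/mol from the computed -53.2 kcal/mol, inside the class's margin of 0.9 kcal/mol; on this step the class's rule is the closer of the two.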